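Which groups sit on the reacting atoms of `O=[C:2]1[CH:7]=[C:6](C(F)F)[C@H:8]1Cl>>O=[C:2]=[CH:7]/[C:6](C(F)F)=[CH:8]/Cl`? C8 carries a chlorine atom and one hydrogen, and it is the stereocentre of the reactant. Its neighbours in the ring are C2 and C6. C2 is the carbonyl carbon, and its oxygen is its one substituent. C6 carries the difluoromethyl group. C7 stands between C2 and C6 and carries one hydrogen.

What does the ring look like as drawn? The carbons C2, C7, C6 and C8 close a four-membered ring, a cyclobutenone. C7-C6 is its double bond, while C2-C7, C6-C8 and C2-C8 are drawn as single bonds.

Which bond is lost? C2-C8 breaks, and the ring opens to a chain that runs from C2 through C7 and C6 to C8. No new bond forms between atoms that were apart, and nothing enters or leaves: reactant and product are isomers.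

What becomes of the three ring bonds that remain? C2-C7 rises to a double bond. C2 ends with two double bonds, one to its oxygen and one to C7, which makes a ketene unit at that end of the chain. C7-C6 drops to a single bond. C6-C8 rises to a double bond, and the stereocentre at C8 is gone.

What stays in place? The chlorine atom and the hydrogen remain on C8, the difluoromethyl group remains on C6, and the hydrogen remains on C7.

No structure was relaxed in a solvent: each number there rests on single points at the gas-phase geometries and is set against the gas phase; energies are electronic, at B3LYP-D3(BJ)/def2-SVP, the barrier counted from the minimum at the reactant end of the path; 0.5 kcal/mol or less counts as about the same. For the opening of the ring at C2-C8, the calculation finds a barrier of 21.3 kcal/mol in the gas phase. In acetonitrile the conductor-like model raises the barrier by 2.4 kcal/mol and SMD raises it by 3.1 kcal/mol. In toluene the conductor-like model raises the barrier by 1.3 kcal/mol and SMD raises it by 1.9 kcal/mol. Acetonitrile leaves the barrier 1.1 kcal/mol above where toluene leaves it, both in the conductor-like model.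

The charges are IAO charges. The labelled atoms are C2, C7, C6 and C8, the carbons of the drawn ring: at them C2-C8 breaks, C2-C7 rises to a double bond, C6-C8 rises to a double bond and C7-C6 drops to a single bond. The labelled atoms bear 0.20 e more charge, whatever its sign, at the transition state than at the reactant end of the path. In every 100 steps computed alike whose labelled atoms bear over 0.10 e more charge, signs aside, at the transition state, acetonitrile in the conductor-like model lowers the barrier in 64, raises it in 16 and leaves it about the same in 20: this step belongs to the 16 with the higher barrier; in SMD acetonitrile raises this step's barrier.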